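In the alkene `[CH2:7]=[C:2](C)S(C)(=O)=O`, the two carbons of the double bond, C2 and C7, carry different groups: C2 bears a methyl group and a methylsulfonyl group bonded through sulfur, and C7 is a methylene end with two hydrogens. Its partner `[N-:3]=[N+:5]=[O:9]` is a chain of three atoms, N3, N5 and O9, with a formal negative charge on N3 and a formal positive charge on N5. The step as drawn reads `[N-:3]=[N+:5]=[O:9].CS(=O)(=O)[C:2](C)=[CH2:7]>>CS(=O)(=O)[C@:2]1(C)[N:3]=[N:5][O:9][CH2:7]1`. As drawn, from left to right, this step is a 1,3-dipolar cycloaddition of nitrous oxide to an alkene. The product `C[C@:2]1(S(C)(=O)=O)[CH2:7][O:9][N:5]=[N:3]1` is one neutral molecule holding a five-membered ring, which runs C2, N3, N5, O9, C7 and closes back on C2. Two new bonds stand on the product side: O9-C7 forms at the methylene end, and N3-C2 forms at the carbon bearing the methylsulfonyl group. No connection between atoms is gone: C7-C2 drops to a single bond, and O9-N5 drops to a single bond. The formal charges on N3 and N5 are absent from the product, whose ring has a double bond between the two nitrogens. C2 is drawn there as a stereocentre, bonded to four different groups. The two levels differ in how the energy is computed, not in the structures: the geometries are those of B3LYP-D3(BJ)/def2-SVP; the energies are electronic, in the gas phase; each reaction energy is taken between the separate, relaxed molecules of the two sides. The reaction energy of this step is -8.2 kcal/mol at B3LYP-D3(BJ)/def2-SVP, -2.6 kcal/mol at B3LYP-D3(BJ)/def2-TZVP, a shift of +5.6 kcal/mol. Over 284 counted steps of this class, the shift has a median of +4.0 kcal/mol, eight of ten from +3.4 kcal/mol to +4.7 kcal/mol; this step, one of those counted, lies over that span. For a further step of this class, add 4.0 kcal/mol to its reaction energy at B3LYP-D3(BJ)/def2-SVP to estimate the one at B3LYP-D3(BJ)/def2-TZVP, usually to within 0.7 kcal/mol, that span's farthest reach from its median; the margin is on the shift between the two levels alone, not on how accurate either level is. This step by the rule: -8.2 kcal/mol plus 4.0 kcal/mol comes to -4.2 kcal/mol; the calculation at B3LYP-D3(BJ)/def2-TZVP has -2.6 kcal/mol, a gap of 1.6 kcal/mol, outside the margin; taken over unchanged, the value at B3LYP-D3(BJ)/def2-SVP would lie 5.6 kcal/mol from the one at B3LYP-D3(BJ)/def2-TZVP.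

How often such an estimate holds was counted on some computed cases of the class; for further cases it may hold less often.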